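What barrier and what transition state belong to the step `F[C@H:1]([CH:4]=[CH2:5])[C@@H:8](c1ccccc1)[CH:2]=[CH2:7]>>F/[CH:1]=[CH:4]/[CH2:5][CH2:7]/[CH:2]=[CH:8]/c1ccccc1`? The forecaster could see the structures, the bonds that change, the level and the medium; it could see no number of the calculation. In the reactant, C1 bears the fluorine and is bonded to C4, and C4-C5 is a double bond. C8 bears the phenyl group and is bonded to C2, and C2-C7 is a double bond. C1-C8 joins these two halves. As drawn, C1-C8 breaks and C5-C7 forms, while C4-C1 and C8-C2 rise to double bonds and C5-C4 and C2-C7 drop to single bonds.

As drawn, from left to right, this step is a Cope rearrangement.

The forecaster thought the boat arrangement of the six reacting atoms would be intrinsically less favourable than the chair because overlap across the forming bond would be poorer. It expected that penalty to come on top of the barrier of the unsubstituted hexadiene. The forecaster reasoned that the phenyl group on C8 would stabilise the developing allylic radical character on its fragment and lower the barrier. It reasoned that the fluorine on C1 would act in the same sense with a smaller electronic effect. The forecaster concluded that the barrier would lie somewhat under that of the unsubstituted boat. It thought both groups would stretch the breaking C1-C8 bond and leave it clearly elongated. The forecaster expected the forming C5-C7 contact to stay open in the boat, with the breaking bond the longer of the two. The forecaster expected a central transition state overall because both bonds should be partly made and partly broken to comparable degrees.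

The setting, unless another is named: electronic energy, ωB97X-D/def2-TZVP//B3LYP-D3(BJ)/def2-SVP, the gas phase, with a barrier measured from the reactant at its lowest located minimum. The overall balance of the step is a -5.1 kcal/mol reaction energy between the reactant and the product, each at its lowest located minimum, in electronic energy at ωB97X-D/def2-TZVP//B3LYP-D3(BJ)/def2-SVP in the gas phase. The climb to the saddle point is a barrier that comes to 43.9 kcal/mol above the reactant at its lowest located minimum, in electronic energy at ωB97X-D/def2-TZVP//B3LYP-D3(BJ)/def2-SVP in the gas phase. The blind forecast of 37.0 kcal/mol for the barrier in electronic energy above the reactant at its lowest located minimum at ωB97X-D/def2-TZVP//B3LYP-D3(BJ)/def2-SVP in the gas phase proved 6.9 kcal/mol too low.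

The ring of six reacting atoms is a boat at the saddle point, which has a single imaginary frequency of 429i cm-1. Of the stretching of the two forming and breaking bonds in the imaginary mode, C5-C7 makes up 53%. For the breaking bond the path has C1-C8 measuring 1.54 Å at the reactant end of the path and C1-C8 measuring 2.29 Å at the transition state. The forecast of 2.35 Å for C1-C8 proved 0.06 Å too long, which counts as a hit. The new bond has C5-C7 measuring 2.37 Å, set against C5-C7 measuring 1.55 Å at the product end of the path. The blind forecast of 2.20 Å for C5-C7 at the transition state proved 0.17 Å too short. C1-C8 at the transition state, 2.29 Å, is shorter than C5-C7, 2.37 Å. The forecast that the breaking bond would be the longer of the two does not hold.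

Bond orders are Wiberg bond orders in the IAO basis and charges are IAO charges, at B3LYP-D3(BJ)/def2-SVP. The optimised saddle point has a bond order of 0.30 for C5-C7 at the transition state and a bond order of 0.33 for C1-C8. Around them stand a bond order of 1.41 for C4-C1 and a bond order of 1.38 for C8-C2. Next to these come a bond order of 1.53 for C5-C4 and a bond order of 1.55 for C2-C7. On one carbon of the breaking bond the calculation has C1 with a charge of 0.19 e at the reactant end of the path and C1 with a charge of 0.16 e at the transition state. Its partner has C8 with a charge of -0.11 e at the reactant end of the path and C8 with a charge of -0.14 e at the transition state.

C5-C7 has made 31% of its change in bond order, and C1-C8 has made 65% of its change in bond order. On average the two forming and breaking bonds stand at 48% of their change in bond order. At the transition state, C1-C8 is further along than C5-C7. Along the path C1-C8 changes before C5-C7, and the path runs in one stage. As for the look of the transition state overall, the blind forecast that the transition state would be central holds: the transition state is central.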